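Which bonds have to be made and broken in `C[Si](C)(C)[C:2]1=[CH:4][C:7](=O)[C@@H:3]1C#N>>C[Si](C)(C)/[C:2]([CH:4]=[C:7]=O)=[CH:3]/C#N`? One bond breaks: C7-C3, the ring bond between the carbonyl carbon and the carbon that carries the cyano group. No new bond forms as drawn. Three bonds change their order instead: C7-C4 rises to a double bond, C2-C3 rises to a double bond, and C4-C2 drops to a single bond.

What do these changes do to the skeleton? On the left, the carbons C2, C4, C7 and C3 make up a four-membered ring, with the trimethylsilyl group on C2, the carbonyl oxygen on C7, and the cyano group and a hydrogen on C3. On the right, the ring is gone. C4 is joined by a double bond to C7, which is joined by a double bond to its oxygen, and C2 still bears the trimethylsilyl group and now has a double bond to the cyano-bearing C3. The step drawn here, read from left to right, is an electrocyclic ring opening of a cyclobutenone to a vinylketene.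

Where does the geometry come from? The saddle point and the minima on both sides were optimised at B3LYP-D3(BJ)/def2-SVP, in gas phase. Every other level is a single point on those geometries. Barriers are counted from the minimum at the reactant end of the path; unless something else is named they are given in electronic energy, in the gas phase, at B3LYP-D3(BJ)/def2-SVP.

What does going to each other level do to the barrier? The step to a level with the same basis set comes first. Set against B3LYP-D3(BJ)/def2-SVP, B3LYP/def2-SVP//B3LYP-D3(BJ)/def2-SVP moves the barrier, counted from the minimum at the reactant end of the path, by 0.5 kcal/mol, which counts as about the same, both in electronic energy in the gas phase. Next stands a level with another functional and another basis set. Set against B3LYP-D3(BJ)/def2-SVP, PBE0-D3(BJ)/def2-TZVP//B3LYP-D3(BJ)/def2-SVP raises the barrier, counted from the minimum at the reactant end of the path, by 1.2 kcal/mol, both in electronic energy in the gas phase.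

How high is the barrier itself at each level? With the saddle point and the minima on both sides kept as optimised at B3LYP-D3(BJ)/def2-SVP, the barrier in electronic energy above the minimum at the reactant end of the path in the gas phase comes to 23.0 kcal/mol at B3LYP-D3(BJ)/def2-SVP, 23.4 kcal/mol at B3LYP/def2-SVP and 24.2 kcal/mol at PBE0-D3(BJ)/def2-TZVP.

And how do the two ends of the path stand to each other? Read from left to right, the step comes with a -8.1 kcal/mol reaction energy in electronic energy between the minima at the two ends of the path at B3LYP-D3(BJ)/def2-SVP in the gas phase. Next in the same order of levels stands a -7.3 kcal/mol reaction energy in electronic energy between the minima at the two ends of the path at B3LYP/def2-SVP//B3LYP-D3(BJ)/def2-SVP in the gas phase. The last entry is a -4.7 kcal/mol reaction energy in electronic energy between the minima at the two ends of the path at PBE0-D3(BJ)/def2-TZVP//B3LYP-D3(BJ)/def2-SVP in the gas phase.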